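Look at `CC(C)/[CH:1]=[S+:6]/[O-:8].COC[C:4](C)=[CH2:2]>>COC[C@:4]1(C)[C@H:1](C(C)C)[S:6][O:8][CH2:2]1`: you have to make C1-C4 and O8-C2, and no bond breaks outright, since C1-S6 drops to a single bond and C4-C2 drops to a single bond. As drawn, from left to right, this step is a 1,3-dipolar cycloaddition of a sulfine (a thiocarbonyl oxide) to an alkene. This sulfine has two forms, and this step starts from the one with the larger group on carbon across from the oxygen; its barrier and reaction energy count from that form alone. Who are the partners? One is the sulfine `CC(C)/[CH:1]=[S+:6]/[O-:8]`: C1 carries one hydrogen and an isopropyl group and is double-bonded to S6, and S6, with a formal positive charge, holds O8, with a formal negative charge. The other is the alkene `[CH2:2]=[C:4](C)COC`, where C2 is a methylene end and C4 bears a methyl group and a methoxymethyl group. Which end meets which? C4 meets C1, and C2 meets O8. The product `COC[C@@:4]1(C)[CH2:2][O:8][S:6][C@H:1]1C(C)C` has a five-membered ring running C1, S6, O8, C2, C4 and back to C1, and you find no formal charge left in it. As drawn, C1 and C4 are its two stereocentres. What shape does the transition state have? It is exo, with methyl as the reference group on the alkene. The barriers told here are electronic energies, all at B3LYP-D3(BJ)/def2-SVP; as its zero a barrier has the separated molecules; no structure was relaxed in a solvent model: each such model acts on the gas-phase geometries as they are. For this step the calculation gives a barrier of 9.4 kcal/mol in the gas phase and of 11.3 kcal/mol in a conductor-like polarizable continuum model of toluene, and the shift is +1.9 kcal/mol. In the class as counted, 492 steps, a median shift of +1.3 kcal/mol is found, and a span of +0.7 kcal/mol to +1.9 kcal/mol for eight of ten; this step is one of the counted; it lies at the upper edge of that span. Should a further step of the class come up, add 1.3 kcal/mol to the value in the gas phase, and the result estimates that step's barrier in the conductor-like model of toluene, in most cases within 0.6 kcal/mol, the farthest that the span runs from its median; such a margin leaves the continuum model's own error aside. This step's barrier by the rule is 9.4 kcal/mol plus 1.3 kcal/mol, which is 10.7 kcal/mol, and the calculation in the conductor-like model of toluene has 11.3 kcal/mol, and that leaves 0.6 kcal/mol, inside the margin; the barrier in the gas phase, left as it is, lies 1.9 kcal/mol from the value computed in the conductor-like model of toluene.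

How often such an estimate holds was counted on some computed cases of the class; for further cases it may hold less often.

Oxidised sulfur needs a larger basis than def2-SVP. With the geometries unchanged, a better level, ωB97M-V/def2-TZVP, gives this step a gas-phase barrier of 21.8 kcal/mol.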